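`O=[C:1]=[CH:9]F.CC(C)(C)C[CH:2]=[O:8]>>CC(C)(C)C[C@H:2]1[C@H:9](F)[C:1](=O)[O:8]1`

`C[CH:9]=[C:1]=O.CC(C)(C)C[CH:2]=[O:8]>>CC(C)(C)C[C@H:2]1[C@H:9](C)[C:1](=O)[O:8]1`

One class holds both reactions shown: taken from left to right as drawn, either one is a [2+2] cycloaddition of a ketene with a carbonyl compound to a beta-lactone.

A single group separates the two reactions: the fluoro member has a fluorine atom on C9, where the methyl member has a methyl group. On the left-hand side of each stand two molecules. One is a ketene, in which C9 carries that group and a hydrogen and is double-bonded to C1, and C1 is in turn double-bonded to an oxygen. The other, the same in both members, is an aldehyde whose carbonyl carbon C2, double-bonded to O8, bears a hydrogen and a neopentyl group. On the right-hand side of each stands one molecule, a beta-lactone with a four-membered ring. Its ring runs from C1 through C9 and C2 to O8 and back to C1. Two bonds form in both members: C9-C2 and C1-O8. C9-C1 drops to a single bond, and C2-O8 drops to a single bond. C2 and C9 are drawn with a defined configuration on the right-hand side. The changed group stands directly on an atom whose bonds change, on both sides: on the left on C9 of the ketene, on the right on C9 of the ring, where C9 is bonded to C1 and C2.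

Either member's reaction energy is a difference between the separate, relaxed molecules of the two sides: right-hand side less left-hand side; only the level changes; the reaction energies stay electronic and in the gas phase; which member has the lower, that is the more negative, reaction energy is said only for differences above 1.0 kcal/mol; structures are not part of the comparison: reactants and products are those optimised at B3LYP-D3(BJ)/def2-SVP for both levels.

For the reaction energy at M06-2X/def2-TZVP the calculation returns -44.9 kcal/mol for the fluoro member and -33.2 kcal/mol for the methyl member: a difference of 11.7 kcal/mol, and the fluoro member lies lower.

At ωB97M-V/def2-TZVP, -46.1 kcal/mol is computed as the reaction energy of the fluoro member, -35.2 kcal/mol as that of the methyl member: the fluoro member is lower in reaction energy by 10.9 kcal/mol.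

The methyl member's reaction energy less the fluoro member's equals the energy of an exchange on paper, in which the methyl member's reaction runs forwards and the fluoro member's backwards.

From M06-2X/def2-TZVP to ωB97M-V/def2-TZVP, -1.2 kcal/mol is the shift of the fluoro member's reaction energy and -2.0 kcal/mol that of the methyl member's; the difference was +11.7 kcal/mol and becomes +10.9 kcal/mol: a change of 0.8 kcal/mol.

The count for this class covers 461 pairs built from 357 reactions: the median shift of a reaction energy is 1.6 kcal/mol in size, the median change of a difference 0.3 kcal/mol; eight in ten differences change by 0.5 kcal/mol or less; 388 pairs can be ranked at M06-2X/def2-TZVP, and at ωB97M-V/def2-TZVP the ranking is unchanged in 384, reversed in none and lost, as too close, in 4; that count includes this pair.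

For a pair of the class that was not counted, the difference at ωB97M-V/def2-TZVP can be put equal to the one at M06-2X/def2-TZVP, a rule that is off by 0.5 kcal/mol or less eight times out of ten; the ranking is kept in 384 of 388 ranked pairs; for a single reaction energy the median shift is 1.6 kcal/mol, two times the difference's 0.3 kcal/mol or more; what is measured is the change of level, not the error of either level.

Carried over unchanged, this pair's difference would be off by 0.8 kcal/mol, outside the 0.5 kcal/mol allowed; and the fluoro member keeps the lower reaction energy from M06-2X/def2-TZVP to ωB97M-V/def2-TZVP.

How often such an estimate holds was counted on some computed cases of the class; for further cases it may hold less often.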